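The forecaster saw the structures and the bonds that change. It saw no number of the calculation. I sit down with the same drawing and read it slowly.

I write the step as drawn: `c1nc(c2n(c([C@@H]3O[C@H](CO)[C@@H](O)[C@]3(O)C)cc2-c2[nH]ccn2)[n:8]1)N.[CH3:3][Br:4]>>Nc1c2n([n+:8]([CH3:3])cn1)c([C@H]1[C@](O)([C@H](O)[C@H](O1)CO)C)cc2-c1[nH]ccn1.[Br-:4]`.

On the left stand the substrate and the bromomethane, both neutral. On the right N8 carries a formal positive charge and the methyl group, and bromide stands apart as an anion. So N8-C3 forms and C3-Br4 breaks. I commit to that reading and move on.

As drawn, the step is a displacement of halide from an alkyl halide by the ring nitrogen of a pyridine-type heteroarene.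

Now the forecaster's reasoning, one step at a time. The forecaster pictured N8 attacking C3 from behind and bromide departing in one concerted act. It reasoned that two neutral partners forming a cation and an anion would pay for the separated charge. It thought, probably mistakenly, that the bridgehead nitrogen and the amino group would make N8 a somewhat better nucleophile than plain pyridine; the inductive pull of the adjacent bridgehead nitrogen likely makes N8 a poorer one. It reasoned that the nearby sugar would hamper the incoming methyl group a little. It assumed that bringing two molecules together would add a further free-energy cost to the electronic barrier.

The bonds came next in its mind. It expected much of the charge transfer at the saddle point, so C3-Br4 should be strongly stretched there. The forecaster expected N8-C3 to stay clearly longer than a finished bond.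

I turn to the calculation.

OrbMol v2 (a neural network potential) yielded both geometries and energies.

Gas-phase free energy (Grimme's treatment of low modes, at 298 K and 1 atm) is meant, counted from the separated molecules, if nothing else is said.

The height comes first. I arrive at a barrier that comes to 46.5 kcal/mol. The barrier rests on a single initial conformer.

The blind guess of 31.0 kcal/mol for the barrier lay 15.5 kcal/mol too low.

The geometry is next.

Bond orders (Wiberg) and charges are from GFN2-xTB.

The saddle point has an angle N8-C3-Br4 of 178° at the saddle point.

Its two changing bonds carry an N8-C3 bond order of 0.44 at the transition state and a C3-Br4 bond order of 0.48.

Now the breaking bond, picture by picture. The reactant side shows a C3-Br4 length of 1.94 Å at the path's reactant end.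

At the transition state I read a C3-Br4 distance of 2.56 Å at the transition state.

The forecast of 2.48 Å for C3-Br4 turned out 0.08 Å too short.

One bond remains, the forming one. The product side shows N8-C3 at 1.46 Å at the path's product end.

At the saddle point I read an N8-C3 distance of 1.89 Å in the transition structure.

The guess of 2.02 Å for N8-C3 ended up 0.13 Å too long. The potential aims to copy ωB97M-V with def2-TZVPD.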